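Start at the reactant end of the path, where every bond still stands as drawn: `C1COC(C[CH:7]=[O+:2][BH3-:4])O1`. The product end of the same path is `C1COC(C[CH2:7][O:2][BH2:4])O1`. The step drawn here, read from left to right, is a hydride shift from boron to carbon in the Lewis adduct of a borane and a carbonyl compound.

Take the left-hand structure atom by atom. The carbonyl carbon C7 carries one hydrogen, a double bond to O2 and a methylene group. O2 holds a formal positive charge and has B4 as its second neighbour. B4 holds a formal negative charge and carries three hydrogens, one of them the named H4. So the carbonyl compound is an aldehyde, and the borane sits on its oxygen. The methylene group on C7 joins a ring carbon that bears one hydrogen and two oxygens. That carbon belongs to a five-membered ring of three carbons and two oxygens, a cyclic acetal, and this ring is drawn the same on both sides of the arrow.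

Now follow H4. One bond forms, H4-C7, and one breaks, B4-H4, so the hydrogen passes from B4 across to C7, the two atoms that flank O2. C7-O2 drops to a single bond. B4-O2 is drawn as a single bond on both sides of the arrow. The hydrogen that C7 already had stays on C7, and the two other hydrogens on B4 stay on B4.

Then read the right-hand structure the same way. C7 now carries two hydrogens, the former H4 among them, along with the methylene group and its single bond to O2. O2 has C7 and B4 as neighbours, and B4 has O2 and two hydrogens. Both formal charges are gone. The aldehyde end of the chain has become a methylene group bound through oxygen to boron, and the acetal ring at the far end of the chain is untouched.

Two lengths tell the story along the path: H4-C7 and B4-H4. Where between these two ends does the saddle point lie, and where does that place this step among others of its class?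

Energies are electronic, at B3LYP-D3(BJ)/def2-SVP in the gas phase, counted from the minimum at the reactant end of the path; how far a bond has come means the share made of its change in Wiberg bond order between the path's two ends. The barrier comes to 15.1 kcal/mol, the reaction energy to -38.2 kcal/mol. At the saddle point H4-C7 measures 2.11 Å (bond order 0.06) and B4-H4 measures 1.24 Å (bond order 0.88). At the saddle point the two forming and breaking bonds have come 6% of their way on the mean; its class, 180 steps computed alike, has a median of 11%, with eight of ten from 4% to 14%: this step lies inside that span. Cut in two at their median reaction energy, -37.6 kcal/mol, these steps part so: the more downhill half has its saddle points at a median of 12%, the other half at 9%: 3 points apart, the more downhill half the further along, but step by step the tie is weak (a correlation of -0.23 between reaction energy and progress; short of -0.50): in this class the two halves do not part clearly; this step is of the more downhill half. Three classes, computed alike and ordered by their median reaction energies, each with that median and, behind it, the median of how far the bonds have come at its saddle points: this step's class, 180 steps: -37.6 kcal/mol, 11%; a six-electron ring closure of a dienylketene to a cyclohexa-2,4-dienone, 118 steps: -28.6 kcal/mol, 27%; a Chugaev elimination, 110 steps: +5.0 kcal/mol, 46%. In this step's class the bonds have come within 7 points of the class's median in eight of ten or more of the steps: so much to allow for on a next step of the class.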